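`C=N[CH:1]([OH:5])[O:8][CH2:3][CH3:2]`

Trace the ring with me, atom by atom: C1, O5, H5, C2, C3, O8 and back to C1. At the saddle point these reacting atoms form a ring of six, and every bond that changes in this step lies on it. The molecule you start from is `C=N[CH:1]([OH:5])[O:8][CH2:3][CH3:2]`. C1 carries a hydroxyl group, O5 with H5, and an ethoxy group, O8 joined to C3 and C3 to the methyl carbon C2.

What has to happen around the ring? Read it off the whole reaction, `C=N[CH:1]([OH:5])[O:8][CH2:3][CH3:2]>>C=N[CH:1]=[O:5].[O:8]=[CH2:3].[CH4:2]`. The O5-H5 bond breaks. The hydrogen goes to the methyl carbon, and the C2-H5 bond forms. The C3-C2 bond breaks, so the methyl group leaves with that hydrogen as methane, `C`. The C1-O8 bond breaks as well. C1-O5 rises to a double bond, which leaves `C=NC=O`. C3-O8 rises to a double bond too, and that fragment is formaldehyde, `C=O`. One molecule goes in, three come out: one bond forms and three break, all in the same step.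

Now to the matter of today. The saddle point and the minima on both sides of it were optimised at B3LYP-D3(BJ)/def2-SVP, in the gas phase. The other levels you will meet are single points on those structures. How high is the barrier of this step, and how far does the number differ when you go to another level? How does leaving the dispersion term out show up? What do the two levels with the other basis set give?

You need a convention to read any energy, and here it is: what follows is electronic energy at B3LYP-D3(BJ)/def2-SVP in the gas phase wherever nothing else is named, with each barrier counted from the minimum at the reactant end of the path.

Take the shifts one level at a time, starting with the nearest relative of the geometry's own level. For that one, going from B3LYP-D3(BJ)/def2-SVP to B3LYP/def2-SVP//B3LYP-D3(BJ)/def2-SVP, in electronic energy in the gas phase, moves the barrier, counted from the minimum at the reactant end of the path, by 0.5 kcal/mol, which counts as about the same. Next in line, going from B3LYP-D3(BJ)/def2-SVP to M06-2X/def2-TZVP//B3LYP-D3(BJ)/def2-SVP, in electronic energy in the gas phase, raises the barrier, counted from the minimum at the reactant end of the path, by 5.4 kcal/mol. And for the remaining one, going from B3LYP-D3(BJ)/def2-SVP to ωB97M-V/def2-TZVP//B3LYP-D3(BJ)/def2-SVP, in electronic energy in the gas phase, raises the barrier, counted from the minimum at the reactant end of the path, by 3.8 kcal/mol.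

What are the barriers themselves? Keep the same order of levels in your notes, and write the name of the level beside each value, as you do whenever you quote a barrier. For this six-atom saddle point, keeping the structures of the saddle point and of the minima on both sides as B3LYP-D3(BJ)/def2-SVP gave them, the barrier in electronic energy above the minimum at the reactant end of the path in the gas phase is 66.4 kcal/mol at B3LYP-D3(BJ)/def2-SVP, 66.9 kcal/mol at B3LYP/def2-SVP, 71.9 kcal/mol at M06-2X/def2-TZVP and 70.2 kcal/mol at ωB97M-V/def2-TZVP.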